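`C[Si](C)(C)C[n:7]1[n:6][c:8](C)[o:4][c:5]1=O`

How far along its path does the saddle point of the step below lie, and where does that place stand among the steps of its class?

Start with the groups on and beside the reacting atoms, as drawn. N7 carries a trimethylsilylmethyl group, attached through its methylene carbon, and a silicon atom with three methyl groups stands on that carbon. C8 carries a methyl group. C5 carries a carbonyl oxygen outside the ring, and its two other neighbours are N7 and O4. N6 carries no group and stands between N7 and C8. O4 also carries no group and stands between C8 and C5.

The reaction as drawn is `C[Si](C)(C)C[n:7]1[n:6][c:8](C)[o:4][c:5]1=O>>C[Si](C)(C)C[N-:7][N+:6]#[C:8]C.O=[C:5]=[O:4]`.

As drawn, from left to right, this step is a loss of carbon dioxide from a 1,3,4-oxadiazol-2(3H)-one to a nitrile imine.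

The reactant `C[c:8]1[n:6][n:7](C[Si](C)(C)C)[c:5](=O)[o:4]1` is a neutral five-membered ring made of two nitrogens, two carbons and one oxygen. Going round it from the substituted nitrogen, the atoms run N7, N6, C8, O4, C5 and back to N7. The products, `CC#[N+][N-]C[Si](C)(C)C` and `O=C=O`, hold no ring.

Two bonds of the ring break in this step: C8-O4 and N7-C5. No new link between atoms arises, for every pair of atoms bonded in the products is already bonded in the reactant. The two breaks cut the ring into two fragments. One fragment holds C5, O4 and the carbonyl oxygen, and it leaves as carbon dioxide. The other holds N7, N6 and C8, with the groups on N7 and C8 still in place.

The bonds that survive are drawn differently on the two sides. C8-N6 is a double bond in the ring as drawn and a triple bond in the open-chain product. C5-O4 is a single bond in the ring as drawn and a double bond in carbon dioxide. The formal charges change as well: the reactant is drawn with none, while the open-chain product has a positive charge on N6 and a negative charge on N7. The trimethylsilylmethyl group thus sits on the negatively charged nitrogen, and the methyl group sits on the carbon of the triple bond.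

Counted from the minimum at the reactant end of the path, the energies are electronic, at B3LYP-D3(BJ)/def2-SVP in the gas phase; how far a bond has come is measured by the share made of its change in Wiberg bond order from end to end of the path. The step has a barrier of 55.0 kcal/mol and a reaction energy of +43.6 kcal/mol. The saddle point has C8-O4 at 2.48 Å (bond order 0.11) and N7-C5 at 1.66 Å (bond order 0.62). There the two breaking bonds have come 69% of their way on the mean; in its class, 89 steps computed alike, the median is 70% and eight of ten lie between 68% and 70%: this step lies at the lower edge of that span, within a point of its end. Halved at the median of their reaction energies, +38.3 kcal/mol, these steps show a median of 70% at the saddle points of the less uphill half and of 69% in the other half: within a point of each other: in this class the two halves do not part; this step is of the more uphill half. Three classes computed alike, in the order of their median reaction energies, each with that median and with the median of how far the bonds have come at its saddle points: a Curtius rearrangement, 222 steps: -47.6 kcal/mol, 34%; a [2+2] cycloaddition of two ketenes to a 4-alkylidene beta-lactone (the diketene type), 251 steps: -30.7 kcal/mol, 33%; this step's class, 89 steps: +38.3 kcal/mol, 70%. Over the steps of this step's class the bond in C8-O4's place is the further along at the saddle point in 99 of every 100, the one in N7-C5's place in 0; in 1 the two are level or no call can be made; in this step C8-O4 is the further along. In this step's class the bonds have come within 2 points of the class's median in eight of ten or more of the steps: so much to allow for on a next step of the class. At the more reliable ωB97M-V/def2-TZVP the median reaction energy for the Curtius rearrangement would be about -56 kcal/mol in place of -47.6 kcal/mol.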